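`COC(=O)C[C:4]#[C:3][CH2:6][O:5][C:1](C)=[CH2:8]>>COC(=O)C[C:4]([CH2:8][C:1](C)=[O:5])=[C:3]=[CH2:6]`

`C[C:1](=[CH2:8])[O:5][CH2:6][C:3]#[C:4]c1cccc([N+](=O)[O-])c1>>C[C:1]([CH2:8][C:4](c1cccc([N+](=O)[O-])c1)=[C:3]=[CH2:6])=[O:5]`

The two reactions drawn here belong to one class: read from left to right, each is a propargyl Claisen-type [3,3]-sigmatropic rearrangement to an allene.

Only the group on C4 differs. The (methoxycarbonyl)methyl member has a methylene on C4 that carries a methyl ester; the 3-nitrophenyl member has a benzene ring bonded straight to C4, with its nitro group meta to that bond. The rest of the drawing is common to both. Each reactant is an ether: O5 links C1 and C6. C1 carries a methyl group and a double bond to C8, a terminal methylene. C6 is a methylene bonded to C3, and C3 is triple-bonded to C4.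

Bonds to track, for both members: C8-C4 forms and O5-C6 breaks. C1-O5 rises to a double bond, C8-C1 drops to a single bond, C6-C3 rises to a double bond, and C3-C4 is triple as drawn in the reactant and double in the product. At the transition state the reacting atoms form a ring of six atoms: C8, C1, O5, C6, C3 and C4. The changed group stands directly on one of them, C4, the carbon that takes the new bond to C8.

Each product is an allene, with C6 as its terminal methylene, C3 in the middle and C4 at the substituted end. C4 bears the changed group and C8, and C8 leads to C1, now the carbonyl carbon of a methyl ketone.

Either member's barrier starts from the reactant at its lowest located minimum; electronic energy and the level B3LYP-D3(BJ)/def2-SVP apply to every barrier here; which barrier is the lower is said only for gaps over 1.0 kcal/mol; both media use one set of geometries, optimised in the gas phase.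

The barriers in the gas phase are 25.3 kcal/mol for the (methoxycarbonyl)methyl member and 27.9 kcal/mol for the 3-nitrophenyl member; the gap is 2.6 kcal/mol, and the lower barrier is the (methoxycarbonyl)methyl member's.

In a conductor-like polarizable continuum model of toluene the barrier is 25.8 kcal/mol for the (methoxycarbonyl)methyl member and 27.8 kcal/mol for the 3-nitrophenyl member, a gap of 2.0 kcal/mol with the (methoxycarbonyl)methyl member as the lower.

Set against the gas phase, the conductor-like model of toluene moves the (methoxycarbonyl)methyl member's barrier by +0.5 kcal/mol and the 3-nitrophenyl member's by -0.1 kcal/mol; taken as the 3-nitrophenyl member's barrier less the (methoxycarbonyl)methyl member's, the gap is +2.6 kcal/mol in the gas phase and +2.0 kcal/mol in the conductor-like model of toluene, a move of 0.6 kcal/mol.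

Across 100 counted pairs of 73 reactions in this class, the same change of medium moves a barrier by 0.2 kcal/mol in the median and a pair's gap by 0.2 kcal/mol, sizes without sign; eight of ten gaps move by 0.4 kcal/mol or less; the order that is called in the gas phase, in 77 pairs, stands in the conductor-like model of toluene in 77, is turned round in none and is too close to call in none; this pair is one of those counted.

Turning to a further pair of the class, the gap in the conductor-like model of toluene is estimated as the gap in the gas phase, plus or minus 0.4 kcal/mol in eight cases of ten; the barriers themselves move no further in this class: 0.2 kcal/mol in the median against 0.2 kcal/mol; these numbers leave aside how near the continuum model comes to the truth.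

Here the gap moves by 0.6 kcal/mol, which is beyond the allowance of 0.4 kcal/mol; the order of the two holds, with the (methoxycarbonyl)methyl member the lower in the gas phase as in the conductor-like model of toluene.

How often such an estimate holds was counted on some computed cases of the class; for further cases it may hold less often.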